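In `FC(F)(F)[C:7]1=[CH:4][C@H:8](c2ccccc2Cl)[O:5]1>>FC(F)(F)[C:7](/[CH:4]=[CH:8]/c1ccccc1Cl)=[O:5]` one bond has to break, O5-C8, and no pair of unconnected atoms has to join. The reactant is an uncharged four-membered ring of one oxygen and three carbons, running O5, C7, C4, C8 and back to O5. The double bond of this ring joins C7 and C4, and O5 is singly bonded to both C7 and C8. C7 bears a trifluoromethyl group, and C4, its double-bond partner, bears one hydrogen. C8 is the saturated ring carbon and a stereocentre; it carries one hydrogen and a phenyl ring with a chlorine on the carbon next to the point of attachment. The four-membered ring opens as O5-C8 breaks, which leaves O5 bonded to C7 alone. O5-C7 rises to a double bond, and C7-C4 drops to a single bond. C4-C8 rises to a double bond, drawn with C7 and the chlorinated phenyl ring on opposite sides of it. The product is an open-chain ketone whose carbonyl group is C7 and O5. C8 in this product is an alkene carbon and a stereocentre no longer.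

For this reaction's class there is a card (the numbers of one class's reactions, counted together), made from 54 reactions that we computed ourselves; as drawn, each is a four-electron ring opening of a 2H-oxete; they all start from a 2H-oxete with a group at position 2, the saturated carbon, a 3-methyl or 4-methyl-2H-oxete with a group at position 2, a 2-methyl-2H-oxete with a group at position 3 or 4, or a 2H-oxete with a trifluoromethyl group at position 4 and a group at position 2; of each the card counts the path that forms the new stereogenic double bond in the (E) form. Energies are electronic energies at ωB97M-V/def2-TZVP//B3LYP-D3(BJ)/def2-SVP in the gas phase; a barrier counts from the minimum at the reactant end of the path. The card's barriers: median 21.2 kcal/mol; eight in ten from 15.2 kcal/mol to 27.5 kcal/mol. Tried on its own members, each left out in turn, the median of the others misses the calculated barrier by 3.9 kcal/mol on the mean; 31% of these estimates lie within two kcal/mol. For this reaction, left out of the count, the card says 21.1 kcal/mol. This reaction's calculated barrier is 21.3 kcal/mol. That lies inside the span of the card's middle eight tenths. The estimate missed by 0.2 kcal/mol, too low; that is smaller than the card's mean error of 3.9 kcal/mol. At the saddle point, O5-C8: between 1.96 Å and 2.01 Å in eight of ten of the card's reactions, 1.98 Å by the card's estimate, 1.99 Å in the calculation.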